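`F[C:3]F.CC(=O)[C:5]#[C:4]C(F)(F)F`

We begin with what the drawing gives us. C3 is a divalent carbon that carries two fluorines and nothing else. C5 and C4 are the two ends of a triple bond. C5 bears an acetyl group, and C4 bears a trifluoromethyl group. Here is the step on the board: `F[C:3]F.CC(=O)[C:5]#[C:4]C(F)(F)F>>CC(=O)[C:5]1=[C:4](C(F)(F)F)[C:3]1(F)F`. The step drawn here, read from left to right, is an addition of a singlet carbene to an alkyne (a cyclopropene forms). The two new bonds are C3-C5 and C3-C4. The molecule on the right is drawn with a three-membered ring, and it keeps the acetyl group, the trifluoromethyl group and both fluorines.

What might one make of this from the structures alone? The forecaster reasoned that the fluorine lone pairs would feed the empty orbital on C3 and make the carbene sluggish. It judged the triple bond to be electron-poor at both ends. The forecaster argued that such a triple bond would be a poor partner for an electrophilic carbene, and that this should push the barrier upward. It also thought the substituents would reduce the drive of the reaction, and it expected a real barrier. The forecaster reasoned that the lone pair on C3 could act as a donor toward the depleted triple bond. It expected that lone pair to lean toward C4, because negative character on C5 would spread into the acetyl group. So C3-C4 should change before C3-C5. The transition state was expected to come early, with both new bonds still long. The forecaster also expected one smooth descent to the cyclopropene, in one stage.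

Before we walk the path, we fix our terms. Here the level is B3LYP-D3(BJ)/def2-SVP in the gas phase, energies are told in electronic energy and a barrier is measured from the complex of the two partners, save where something else is named. Bond orders are Wiberg bond orders in the IAO basis.

Let us put a finger on C3 and its distances to C5 and C4. At 3% of the stretch of the path in which the bonds change, the electronic energy at B3LYP-D3(BJ)/def2-SVP in the gas phase is 2.5 kcal/mol above the complex of the two partners, with C3-C5 at 2.92 Å (bond order 0.06), C3-C4 at 2.53 Å (0.08). Where does the transition state lie? The transition state comes at 26% of the stretch of the path in which the bonds change. We look at C3 once more: at 26% of the stretch of the path in which the bonds change, the electronic energy at B3LYP-D3(BJ)/def2-SVP in the gas phase is 4.4 kcal/mol above the complex of the two partners, with C3-C5 at 2.70 Å (bond order 0.20), C3-C4 at 2.14 Å (0.28). The blind forecast that the transition state would be early holds: the two forming bonds have made 23% of their change in bond order at the transition state, on average: by that measure (under 40% early, over 60% late) it is early; where it lies on the way, in per cent of the stretch, is another measure.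

How high is the climb? The calculation gives an 8.7 kcal/mol barrier at ωB97M-V/def2-TZVP//B3LYP-D3(BJ)/def2-SVP in the gas phase, in electronic energy, above the complex of the two partners. Beside it stands a 4.4 kcal/mol barrier at B3LYP-D3(BJ)/def2-SVP in the gas phase, in electronic energy, above the complex of the two partners. The blind forecast of 15.0 kcal/mol for the barrier in electronic energy above the complex of the two partners at B3LYP-D3(BJ)/def2-SVP in the gas phase was 10.6 kcal/mol too high.

Do C3-C4 and C3-C5 change together or one after the other? The blind forecast that C3-C4 would change before C3-C5 along the path has the numbers leaning its way: they put C3-C4 ahead at the transition state, though not by enough on every measure for a firm call. As for the shape of the path, the forecast that the path would run in one stage holds: along the path the bonds change in one stage.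

At 26% of the stretch of the path in which the bonds change, the path is not yet at its end: the energy there lies 56.3 kcal/mol above the minimum at the product end of the path. Next comes a -51.9 kcal/mol reaction energy at B3LYP-D3(BJ)/def2-SVP in the gas phase, in electronic energy, between the minima at the two ends of the path.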